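Look at what you are given before you think about any energy: `O=c1o[cH:1][cH:5][cH:8][cH:6]1.C/[CH:2]=[CH:7]\Cl>>C[C@@H:2]1[C@H:6]2C(=O)O[C@H:1]([CH:5]=[CH:8]2)[C@@H:7]1Cl`. In the pyrone ring, C1 is bonded to the ring oxygen and C6 is bonded to the carbonyl carbon. On the alkene, C2 carries the methyl group and C7 carries the chlorine atom. Which bonds must form? C6-C2 and C1-C7 form, so the methyl end of the alkene joins the carbon beside the carbonyl, and the chlorine end joins the carbon beside the ring oxygen. In the same step C2-C7 drops to a single bond, C6-C8 and C5-C1 drop to single bonds, and C8-C5 rises to a double bond. As drawn, from left to right, this step is a Diels-Alder reaction of a 2-pyrone with an alkene.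

Where do the structures of the path come from? The saddle point and the minima on both sides were optimised at B3LYP-D3(BJ)/def2-SVP in the gas phase, and every other level you meet today is a single point on those geometries. So you have two questions. How high is the barrier at the geometry's own level? And how far do the numbers differ at the other levels?

Unless something else is named, an energy here is an electronic energy at B3LYP-D3(BJ)/def2-SVP in the gas phase and a barrier is counted from the separated molecules. For the geometry's own level, the calculation gives a 17.7 kcal/mol barrier in electronic energy above the separated molecules at B3LYP-D3(BJ)/def2-SVP in the gas phase. Beside it stands a reaction energy that comes to -24.0 kcal/mol in electronic energy between the separate, relaxed molecules of the two sides at B3LYP-D3(BJ)/def2-SVP in the gas phase.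

What happens if you keep the dispersion term and change the basis set? The next single point yields a 17.7 kcal/mol barrier in electronic energy above the separated molecules at B3LYP-D3(BJ)/6-31G(d)//B3LYP-D3(BJ)/def2-SVP in the gas phase. With it comes a reaction energy that comes to -24.2 kcal/mol in electronic energy between the separate, relaxed molecules of the two sides at B3LYP-D3(BJ)/6-31G(d)//B3LYP-D3(BJ)/def2-SVP in the gas phase. From B3LYP-D3(BJ)/def2-SVP to B3LYP-D3(BJ)/6-31G(d)//B3LYP-D3(BJ)/def2-SVP the barrier, counted from the separated molecules, moves by 0.0 kcal/mol: the two values count as about the same; both barriers are in electronic energy in the gas phase.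

And with the next basis set? This single point yields a 21.8 kcal/mol barrier in electronic energy above the separated molecules at B3LYP-D3(BJ)/def2-TZVP//B3LYP-D3(BJ)/def2-SVP in the gas phase. Its partner is a reaction energy that comes to -17.4 kcal/mol in electronic energy between the separate, relaxed molecules of the two sides at B3LYP-D3(BJ)/def2-TZVP//B3LYP-D3(BJ)/def2-SVP in the gas phase. With B3LYP-D3(BJ)/def2-SVP as the reference, B3LYP-D3(BJ)/def2-TZVP//B3LYP-D3(BJ)/def2-SVP gives a barrier, counted from the separated molecules, that is 4.1 kcal/mol higher, in electronic energy in the gas phase.

Now, what do you get when the dispersion term is left out? That single point yields a 28.6 kcal/mol barrier in electronic energy above the separated molecules at B3LYP/def2-SVP//B3LYP-D3(BJ)/def2-SVP in the gas phase. Next to it stands a reaction energy that comes to -14.2 kcal/mol in electronic energy between the separate, relaxed molecules of the two sides at B3LYP/def2-SVP//B3LYP-D3(BJ)/def2-SVP in the gas phase. At B3LYP-D3(BJ)/def2-SVP, in electronic energy, the D3(BJ) dispersion term lowers the barrier, counted from the separated molecules, by 10.9 kcal/mol.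

Which level remains? One with another functional and a basis set you have already met. Here you find a 21.9 kcal/mol barrier in electronic energy above the separated molecules at ωB97M-V/def2-TZVP//B3LYP-D3(BJ)/def2-SVP in the gas phase. Alongside it comes a reaction energy that comes to -28.8 kcal/mol in electronic energy between the separate, relaxed molecules of the two sides at ωB97M-V/def2-TZVP//B3LYP-D3(BJ)/def2-SVP in the gas phase. With B3LYP-D3(BJ)/def2-SVP as the reference, ωB97M-V/def2-TZVP//B3LYP-D3(BJ)/def2-SVP gives a barrier, counted from the separated molecules, that is 4.2 kcal/mol higher, in electronic energy in the gas phase.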